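In `C[C:1]1(C)[CH:4]=[CH:9][C:6](Oc2ccccc2)=[CH:3][S:2]1` two methyl groups sit on C1, the saturated ring carbon bonded to S2, and the remaining ring neighbour of C1 is C4, which is doubly bonded to C9. The remaining ring neighbour of S2 is C3, doubly bonded to C6, and C6 carries the phenoxy group. The step as drawn is `C[C:1]1(C)[CH:4]=[CH:9][C:6](Oc2ccccc2)=[CH:3][S:2]1>>C[C:1](C)=[CH:4]/[CH:9]=[C:6](/Oc1ccccc1)[CH:3]=[S:2]`. As drawn, from left to right, this step is a six-electron ring opening of a 2H-thiopyran, in which the bond from sulfur to the saturated ring carbon breaks, to an open-chain thiocarbonyl compound with a cis middle double bond. The two drawings can be read bond by bond. S2-C1 breaks. S2-C3 rises to a double bond. C1-C4 rises to a double bond, and C9-C6 rises to a double bond. C4-C9 drops to a single bond, and C6-C3 drops to a single bond. Both methyl groups remain on C1, and the phenoxy group remains on C6.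

The saddle point and the minima on both sides were optimised at B3LYP-D3(BJ)/def2-SVP in gas phase, and every further level below is a single point on those geometries. The discussion concerns this one saddle point and its two minima. How high is the barrier to this opening, what does the reaction energy come to, and how far do the two numbers differ from one level to the next?

The level is B3LYP-D3(BJ)/def2-SVP in the gas phase and the energies are given in electronic energy, unless something else is named; a barrier is counted from the reactant at its lowest located minimum. For the opening of the ring the calculation finds a 22.9 kcal/mol barrier in electronic energy above the reactant at its lowest located minimum at B3LYP-D3(BJ)/def2-SVP in the gas phase. Ring and open chain are separated by a reaction energy in electronic energy between the separate, relaxed molecules of the two sides at B3LYP-D3(BJ)/def2-SVP in the gas phase that comes to 11.8 kcal/mol.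

Take first the two single points that replace the basis set alone. The first of them returns a 22.2 kcal/mol barrier in electronic energy above the reactant at its lowest located minimum at B3LYP-D3(BJ)/6-31G(d)//B3LYP-D3(BJ)/def2-SVP in the gas phase. Its counterpart for the two sides is a reaction energy in electronic energy between the separate, relaxed molecules of the two sides at B3LYP-D3(BJ)/6-31G(d)//B3LYP-D3(BJ)/def2-SVP in the gas phase that comes to 10.5 kcal/mol. Going from B3LYP-D3(BJ)/def2-SVP to B3LYP-D3(BJ)/6-31G(d)//B3LYP-D3(BJ)/def2-SVP, in electronic energy in the gas phase, moves the barrier, counted from the reactant at its lowest located minimum, by 0.7 kcal/mol, which counts as about the same. The second returns a 23.2 kcal/mol barrier in electronic energy above the reactant at its lowest located minimum at B3LYP-D3(BJ)/def2-TZVP//B3LYP-D3(BJ)/def2-SVP in the gas phase. For the two sides it delivers a reaction energy in electronic energy between the separate, relaxed molecules of the two sides at B3LYP-D3(BJ)/def2-TZVP//B3LYP-D3(BJ)/def2-SVP in the gas phase that comes to 11.6 kcal/mol. Going from B3LYP-D3(BJ)/def2-SVP to B3LYP-D3(BJ)/def2-TZVP//B3LYP-D3(BJ)/def2-SVP, in electronic energy in the gas phase, moves the barrier, counted from the reactant at its lowest located minimum, by 0.3 kcal/mol, which counts as about the same.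

Next stands ωB97X-D/def2-SVP, which replaces the functional of the geometry's level and keeps its basis set. This single point delivers a 29.1 kcal/mol barrier in electronic energy above the reactant at its lowest located minimum at ωB97X-D/def2-SVP//B3LYP-D3(BJ)/def2-SVP in the gas phase. The two sides are separated by a reaction energy in electronic energy between the separate, relaxed molecules of the two sides at ωB97X-D/def2-SVP//B3LYP-D3(BJ)/def2-SVP in the gas phase that comes to 16.4 kcal/mol. Going from B3LYP-D3(BJ)/def2-SVP to ωB97X-D/def2-SVP//B3LYP-D3(BJ)/def2-SVP, in electronic energy in the gas phase, raises the barrier, counted from the reactant at its lowest located minimum, by 6.2 kcal/mol.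

Then ωB97X-D/6-311+G(d,p) pairs that functional with another basis set. Here the opening has a 28.7 kcal/mol barrier in electronic energy above the reactant at its lowest located minimum at ωB97X-D/6-311+G(d,p)//B3LYP-D3(BJ)/def2-SVP in the gas phase. Ring and open chain stand apart by a reaction energy in electronic energy between the separate, relaxed molecules of the two sides at ωB97X-D/6-311+G(d,p)//B3LYP-D3(BJ)/def2-SVP in the gas phase that comes to 15.8 kcal/mol. Going from B3LYP-D3(BJ)/def2-SVP to ωB97X-D/6-311+G(d,p)//B3LYP-D3(BJ)/def2-SVP, in electronic energy in the gas phase, raises the barrier, counted from the reactant at its lowest located minimum, by 5.8 kcal/mol.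

One further functional enters with ωB97M-V/def2-TZVP. The ring opening now carries a 31.2 kcal/mol barrier in electronic energy above the reactant at its lowest located minimum at ωB97M-V/def2-TZVP//B3LYP-D3(BJ)/def2-SVP in the gas phase. The two sides are separated by a reaction energy in electronic energy between the separate, relaxed molecules of the two sides at ωB97M-V/def2-TZVP//B3LYP-D3(BJ)/def2-SVP in the gas phase that comes to 19.3 kcal/mol. Going from B3LYP-D3(BJ)/def2-SVP to ωB97M-V/def2-TZVP//B3LYP-D3(BJ)/def2-SVP, in electronic energy in the gas phase, raises the barrier, counted from the reactant at its lowest located minimum, by 8.3 kcal/mol.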